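`Fc1c(F)c(F)c(/[CH:7]=[CH:5]/[CH2:6][B:2](Cl)Cl)c(F)c1F`

At the reactant end of the path stands a chain of three carbons. C7 carries the aromatic ring, C5 is the middle atom, and C6 is a methylene end bonded to boron B2. The drawn double bond joins C7 and C5. B2 has three neighbours: C6 and two chlorine atoms. The aromatic ring is six-membered, and a fluorine atom occupies each of its five free positions. The reaction as drawn is `Fc1c(F)c(F)c(/[CH:7]=[CH:5]/[CH2:6][B:2](Cl)Cl)c(F)c1F>>Fc1c(F)c(F)c([C@H:7]([CH:5]=[CH2:6])[B:2](Cl)Cl)c(F)c1F`. As drawn, from left to right, this step is a 1,3-borotropic shift of an allylboron compound.

Reading the two sides against each other, B2-C7 forms and B2-C6 breaks. In the drawing, C6-C5 rises to a double bond and C5-C7 drops to a single bond. Boron thus passes from one end of the chain to the other, and C6 becomes a methylene end with no bond to boron. B2 again has three neighbours on the right-hand side: C7 and the same two chlorine atoms. C7 there carries the aromatic ring, B2, C5 and one hydrogen, four different neighbours, so it is a stereocentre, and the drawing gives it one configuration. The drawing leaves the path itself open: the place of the transition state, the progress of the bond changes there, and the height of the barrier.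

Bond orders are Wiberg bond orders in the IAO basis and charges are IAO charges. For the energies that come next, the level here is B3LYP-D3(BJ)/def2-SVP in the gas phase and the kind of energy electronic energy, save where another is named; a barrier is measured from the minimum at the reactant end of the path. The path runs in one stage. The two bonds to look at along it are B2-C7 and B2-C6. 26% into the stretch of the path in which the bonds change, the electronic energy at B3LYP-D3(BJ)/def2-SVP in the gas phase stands at 16.8 kcal/mol above the minimum at the reactant end of the path; B2-C7 is 2.32 Å long (bond order 0.19), B2-C6 is 1.60 Å long (0.89).

Where does the transition state lie? The transition state is reached at 57% of the stretch of the path in which the bonds change. How far have the bond changes come there? Judged by how far the bond changes have come at the transition state, 55% on average (under 40% early, over 60% late), the transition state is central; the per cent of the stretch says where it lies on the way, which is another measure. Which lengths and bond orders do B2-C7 and B2-C6 have at that point? 57% into the stretch of the path in which the bonds change, the electronic energy at B3LYP-D3(BJ)/def2-SVP in the gas phase stands at 26.7 kcal/mol above the minimum at the reactant end of the path; B2-C7 is 1.77 Å long (bond order 0.61), B2-C6 is 1.88 Å long (0.53). How high is the barrier? The climb comes out as a 26.7 kcal/mol barrier in electronic energy above the minimum at the reactant end of the path at B3LYP-D3(BJ)/def2-SVP in the gas phase. Beside it stands a 23.4 kcal/mol barrier in electronic energy above the minimum at the reactant end of the path at ωB97M-V/def2-TZVP//B3LYP-D3(BJ)/def2-SVP in the gas phase.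

On the product side of the transition state, attention returns to B2-C7 and B2-C6. 76% into the stretch of the path in which the bonds change, the electronic energy at B3LYP-D3(BJ)/def2-SVP in the gas phase stands at 22.1 kcal/mol above the minimum at the reactant end of the path; B2-C7 is 1.62 Å long (bond order 0.82), B2-C6 is 2.24 Å long (0.25). The path goes on beyond the point at 76% of that stretch: the energy there is still 15.7 kcal/mol above the minimum at the product end of the path. The calculation gives a reaction energy in electronic energy between the minima at the two ends of the path at B3LYP-D3(BJ)/def2-SVP in the gas phase that comes to 6.4 kcal/mol.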